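`CC(C)[N:7]=[N+:5]=[N-:1].COC[C:3]#[CH:8]`

Start with what sits on the reacting atoms. The alkyne is the same in all six members, `[CH:8]#[C:3]COC`: C8 is the terminal carbon and bears a hydrogen, and C3 bears a methoxymethyl group. On the azide side, N1 is the bare end with the formal minus charge, N5 is the middle nitrogen with the formal plus charge, and N7 carries the group that varies. Here is the isopropyl member as drawn: `CC(C)[N:7]=[N+:5]=[N-:1].COC[C:3]#[CH:8]>>COC[c:3]1[n:1][n:5][n:7](C(C)C)[cH:8]1`. Two bonds form, N7-C8 and N1-C3. The product `COC[c:3]1[cH:8][n:7](C(C)C)[n:5][n:1]1` has a five-membered ring holding N7, N5, N1, C3 and C8.

What differs is only the group on N7, and the members fall into two sets. Four have a saturated carbon on N7. In `CC(C)[N:7]=[N+:5]=[N-:1]` that carbon bears two methyl groups, in `C=CC[N:7]=[N+:5]=[N-:1]` a vinyl group, in `COC[N:7]=[N+:5]=[N-:1]` a methoxy oxygen, and in `CC[N:7]=[N+:5]=[N-:1]` one methyl group. The other two have a ring carbon on N7. In `[N-]=[N+]=Nc1ccc(F)cc1` the fluorine stands opposite that ring carbon, and in `[N-]=[N+]=Nc1cccc(F)c1` it stands two ring bonds away from it.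

The forecaster reasoned that an aryl ring conjugated with the azide would draw density away from it. It reasoned that the alkyne should pair best with such an azide, so both fluorophenyl members should lie under every alkyl member. The forecaster expected that the fluorine of the 3-fluorophenyl member would pull density from the ring by induction alone, and that the 4-fluorophenyl member would come just above it. The forecaster judged that among the alkyl groups withdrawal at the carbon on N7 should help in the same way. It reasoned that methoxymethyl should give the lowest alkyl barrier, with allyl next and then ethyl. The isopropyl group was expected to release the most density and to stand in the way at N7, and it should come highest of all.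

Now the energies. Unless the sentence names something else, read every energy as electronic energy at ωB97M-V/def2-TZVP on geometries from B3LYP-D3(BJ)/def2-SVP in the gas phase and every barrier as measured from the separated molecules.

Over to the six barriers: the blind forecast that the barriers would rise in the order the 3-fluorophenyl member, the 4-fluorophenyl member, the methoxymethyl member, the allyl member, the ethyl member and the isopropyl member stays open: the calculation does not settle it: in rising order of the barrier in electronic energy above the separated molecules at ωB97M-V/def2-TZVP//B3LYP-D3(BJ)/def2-SVP in the gas phase: the methoxymethyl member, 17.9 kcal/mol, and the allyl member, 18.0 kcal/mol, and the ethyl member, 18.0 kcal/mol, and the isopropyl member, 18.2 kcal/mol, and the 3-fluorophenyl member, 18.7 kcal/mol, and the 4-fluorophenyl member, 18.7 kcal/mol, about the same. The calculation leaves a range of 0.8 kcal/mol between the lowest and the highest value of the barrier in electronic energy above the separated molecules at ωB97M-V/def2-TZVP//B3LYP-D3(BJ)/def2-SVP in the gas phase in the series. The second spread to note is a range of 0.9 kcal/mol between the lowest and the highest value of the barrier in electronic energy above the separated molecules at B3LYP-D3(BJ)/def2-SVP in the gas phase in the series.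

Does the reaction energy change from member to member? Going by the calculation, in rising order of the reaction energy in electronic energy between the separate, relaxed molecules of the two sides at ωB97M-V/def2-TZVP//B3LYP-D3(BJ)/def2-SVP in the gas phase: the ethyl member, -76.8 kcal/mol, and the allyl member, -76.5 kcal/mol, and the isopropyl member, -76.3 kcal/mol, and the methoxymethyl member, -75.8 kcal/mol, about the same; the 4-fluorophenyl member, -73.3 kcal/mol, and the 3-fluorophenyl member, -72.7 kcal/mol, about the same.

Next quantity: the distance N1-C3 at the saddle point. Across the six, in rising order of the length of N1-C3 at the transition state: the 3-fluorophenyl member, 2.14 Å, and the 4-fluorophenyl member, 2.16 Å, about the same; the allyl member, 2.20 Å, and the methoxymethyl member, 2.20 Å, and the ethyl member, 2.22 Å, and the isopropyl member, 2.22 Å, about the same. Set against its partner bond in one aryl member, N1-C3 at the transition state of the 3-fluorophenyl member, 2.14 Å, is shorter than N7-C8, 2.22 Å. Now the isopropyl member: N7-C8 at the transition state of the isopropyl member, 2.16 Å, is shorter than N1-C3, 2.22 Å. For the allyl member, N7-C8 at the transition state of the allyl member, 2.18 Å, and N1-C3, 2.20 Å, are about the same.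

How far have the two bonds come? One convention to keep in mind: the bond orders are of Wiberg's kind, in the IAO basis, at B3LYP-D3(BJ)/def2-SVP. The transition state is early in all six members. For one member of each set, on average the two forming bonds stand at 22% of their change in bond order at the transition state of the 4-fluorophenyl member, and on average the two forming bonds stand at 21% of their change in bond order at the transition state of the ethyl member. Bond by bond, N1-C3 and N7-C8 are about equally far along at the transition state of the 3-fluorophenyl member, and N7-C8 and N1-C3 are about equally far along at the transition state of the isopropyl member. On how evenly the bonds change, the isopropyl member comes with a synchronicity of 0.95 at the transition state of the isopropyl member, and the allyl member comes with a synchronicity of 0.97 at the transition state of the allyl member.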